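A forecaster looking at this step could see the two structures, the bonds that change, the level of theory, the medium and what was asked; it could see no number of the calculation. The step as drawn is `[CH3:6][OH:7].COC(=O)OC[CH:3]=[O:4]>>[CH2:6]=[O:7].COC(=O)OC[CH2:3][OH:4]`. As drawn, from left to right, this step is an uncatalysed transfer of two hydrogens from an alcohol to a carbonyl group. Partner A is `[CH3:6][OH:7]`, which bears H7, C6, O7 and H6, and partner B is `COC(=O)OC[CH:3]=[O:4]`, which bears C3 and O4. In partner B the carbonyl carbon C3 is joined to a methylene, and that methylene is joined through an oxygen to the carbonate group. In partner A, C6 bears O7 and the hydrogen H6. Two bonds form, H6-C3 and H7-O4, and two break, H6-C6 and O7-H7. In the drawing C6-O7 rises to a double bond and C3-O4 drops to a single bond. The products as drawn are `C=O` and `COC(=O)OCCO`.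

The forecaster reasoned that H6 would travel from C6 to C3 as a hydride equivalent while H7 would migrate to O4 as a proton. It thought that a cyclic movement of both hydrogens would need no metal or base. The forecaster judged that the carbonate group would act through the methylene only as a weak inductive withdrawer. It expected partner A to be a poor hydride donor. The forecaster reasoned that the hydride would have to cross between two carbons in a cyclic arrangement while both partners would give up their full bonding, and it guessed a value for the barrier from the encounter complex. The forecaster thought that a bond between oxygen and hydrogen would form easily. It guessed one length for H7-O4 at the transition state and one for H6-C3, and it expected both to be stretched relative to their final lengths. In the forecaster's view a mildly endothermic step with a cyclic geometry should have a central transition state.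

The calculation locates a saddle point with a single imaginary frequency of 1487i cm-1. H7-O4 makes up 30% of the stretching of the four forming and breaking bonds in the imaginary mode, and O7-H7 makes up 29% of the stretching of the four forming and breaking bonds in the imaginary mode. H6-C3 makes up 21% of the stretching of the four forming and breaking bonds in the imaginary mode, and H6-C6 makes up 20% of the stretching of the four forming and breaking bonds in the imaginary mode.

The geometry comes next, beginning with the new bond to carbon. Here the optimised structure has H6-C3 at 1.34 Å at the transition state, set beside H6-C3 at 1.11 Å at the product end of the path. The blind forecast of 1.40 Å for H6-C3 at the transition state was 0.06 Å too long, which counts as a hit. For the bond that H6 leaves, the path runs from H6-C6 at 1.11 Å at the reactant end of the path to H6-C6 at 1.35 Å at the transition state. At the new bond to oxygen the computed geometry has H7-O4 at 1.21 Å, beside H7-O4 at 0.97 Å at the product end of the path. The blind forecast of 1.20 Å for H7-O4 at the transition state was 0.01 Å too short, which counts as a hit. For the bond that H7 leaves, the path runs from O7-H7 at 0.97 Å at the reactant end of the path to O7-H7 at 1.17 Å at the transition state.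

How far have the bonds come in electronic terms? The charges are IAO charges and the bond orders are of Wiberg's kind, in the IAO basis, at B3LYP-D3(BJ)/def2-SVP. The two forming bonds carry an H6-C3 bond order of 0.47 at the transition state and an H7-O4 bond order of 0.42. The bond order of H6-C6 at the transition state, 0.47, and that of O7-H7, 0.45, are about the same. The two carbon-oxygen bonds show a C6-O7 bond order of 1.33 at the transition state and a C3-O4 bond order of 1.32. The four forming and breaking bonds have made 49% of their change in bond order on average. The blind forecast that the transition state would be central holds: this is a central transition state. H6-C3, H7-O4, H6-C6 and O7-H7 are about equally far along at the transition state, and along the path the bonds change in one stage.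

The charges can be read atom by atom. On the carbon of partner A the calculation has C6 with a charge of -0.17 e at the reactant end of the path and C6 with a charge of 0.01 e at the transition state. On the carbonyl carbon of partner B it has C3 with a charge of 0.27 e at the reactant end of the path and C3 with a charge of 0.13 e at the transition state. On the carbonyl oxygen of partner B stand O4 with a charge of -0.37 e at the reactant end of the path and O4 with a charge of -0.47 e at the transition state.

Energies enter here. Unless something else is named, an energy here is an electronic energy at ωB97M-V/def2-TZVP on geometries from B3LYP-D3(BJ)/def2-SVP in the gas phase, and a barrier is counted from the complex of the two partners. Next come the frontier orbitals of the two partners. The gap from the HOMO of partner B to the LUMO of partner A at B3LYP-D3(BJ)/def2-SVP, 8.7 eV, is larger than the gap from the HOMO of partner A to the LUMO of partner B at B3LYP-D3(BJ)/def2-SVP, 6.3 eV. The cost of bringing the partners into their saddle-point shapes can then be set out. The electronic distortion energy of partner A at B3LYP-D3(BJ)/def2-SVP in the gas phase, 45.1 kcal/mol, is larger than that of partner B, 16.9 kcal/mol. Beside these costs stands an electronic interaction energy of -42.2 kcal/mol between the two distorted partners at the transition state at B3LYP-D3(BJ)/def2-SVP in the gas phase. Two continuum media offer a further comparison. Going from the gas phase to the SMD (solvation model based on density) continuum model of toluene at B3LYP-D3(BJ)/def2-SVP, in electronic energy, raises the barrier, counted from the separated molecules, by 1.7 kcal/mol. Going from the gas phase to the SMD (solvation model based on density) continuum model of acetonitrile at B3LYP-D3(BJ)/def2-SVP, in electronic energy, raises the barrier, counted from the separated molecules, by 3.3 kcal/mol.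

The height of the barrier above the complex remains. On the geometries optimised at B3LYP-D3(BJ)/def2-SVP, the saddle point's and those of the minima on both sides, the barrier in electronic energy above the complex of the two partners in the gas phase comes to 31.7 kcal/mol at B3LYP-D3(BJ)/def2-SVP, 32.3 kcal/mol at B3LYP-D3(BJ)/def2-TZVP, 35.0 kcal/mol at M06-2X/6-311+G(d,p), 36.3 kcal/mol at M06-2X/6-31G(d) and 36.3 kcal/mol at ωB97M-V/def2-TZVP. The blind forecast of 38.0 kcal/mol for the barrier in electronic energy above the complex of the two partners at ωB97M-V/def2-TZVP//B3LYP-D3(BJ)/def2-SVP in the gas phase was 1.7 kcal/mol too high, which counts as a hit.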